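Bonds to make and break in `O=[S@@:5](c1ccco1)[O:9][CH2:2][CH:6]=[CH2:3]>>O=[S:5](c1ccco1)([CH2:3][CH:6]=[CH2:2])=[O:9]`: C3-S5 has to form and C2-O9 has to break. As drawn, from left to right, this step is a [2,3] rearrangement of an allyl sulfinate to an allyl sulfone.

Start with the reactant. S5 is drawn as a stereocentre and bears three groups: a terminal oxygen on a double bond, a furan ring attached through the carbon next to the furan oxygen, and O9 on a single bond. O9 links S5 to the allyl chain at C2, a methylene carbon. C6 carries one hydrogen and joins C2 to C3, and C3 is the terminal methylene of the alkene. Note that the new bond goes to the alkene end of the chain, a carbon with no substituent beyond its two hydrogens. C3-C6 drops to a single bond, C6-C2 rises to a double bond, and O9-S5 rises to a double bond. At the saddle point the reacting atoms form a ring of five atoms. In the sulfone, S5 bears two doubly bonded oxygens and is drawn with no stereocentre, C3 is now the methylene attached to sulfur, and C2 is the new terminal alkene carbon.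

Gas phase, electronic energies, barriers from the reactant at its lowest located minimum; the geometries come from B3LYP-D3(BJ)/def2-SVP. +0.8 kcal/mol: by so much this step's barrier moves from B3LYP/def2-SVP, 37.3 kcal/mol, to B3LYP-D3(BJ)/def2-SVP, 38.1 kcal/mol. Among the 98 steps of its class computed alike the median move is -1.2 kcal/mol; between -2.2 kcal/mol and +0.3 kcal/mol lie eight of ten: this step lies over the upper end of that span. The median move of the class, -1.2 kcal/mol, falls short of the allowance in size, so the allowance weighs more; for a next step of this class computed alike, add the class's median to its barrier at B3LYP/def2-SVP and allow 1.5 kcal/mol either way for the barrier at B3LYP-D3(BJ)/def2-SVP: in eight of ten cases or more a counted step stayed within the allowance. Left as they are, this step's two barriers are 0.8 kcal/mol apart; after the median is added the sum, 36.1 kcal/mol, stands 2.0 kcal/mol away, outside the allowance; for this one step adding the median widens the miss. This step is itself among the 98 steps counted.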